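`F[C:6](=[CH2:2])[CH2:8][N:1]=[N+:3]=[N-:5]`

How high a barrier stands between an azide group on C8 and the same kind of group on C2?

The step as drawn is `F[C:6](=[CH2:2])[CH2:8][N:1]=[N+:3]=[N-:5]>>F[C:6]([CH2:2][N:5]=[N+:3]=[N-:1])=[CH2:8]`. As drawn, from left to right, this step is a [3,3]-sigmatropic shift of an allylic azide (Winstein rearrangement). The molecules on the two sides of this step are the same, though atoms have changed places: the step is degenerate.

Which bonds have to change? In the reactant, N1 is bonded to C8, N5 is the free end of the azide group, and C6 is doubly bonded to C2. In the product, N5 is bonded to C2, N1 is the free end, and C6 is doubly bonded to C8. N5-C2 forms and N1-C8 breaks. C6-C2 drops to a single bond and C8-C6 rises to a double bond.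

Which groups sit at the reacting atoms? C2 and C8 are methylene ends, and the carbon between them, C6, carries the fluorine.

How long are the two bonds at the transition state? The optimised structure starts from N1-C8 at 1.47 Å at the reactant end of the path and ends with N5-C2 at 1.47 Å at the product end of the path. Between these ends stands a saddle point with lengths of 2.05 Å for N5-C2 and 2.05 Å for N1-C8 at the transition state and a single imaginary frequency of 373i cm-1.

How far has the bonding changed there? By bond order is meant the Wiberg bond order in the IAO basis, by charge the IAO charge, at B3LYP-D3(BJ)/def2-SVP. The two bonds stand at N5-C2 with a bond order of 0.40 at the transition state and N1-C8 with a bond order of 0.40. The two forming and breaking bonds have made 50% of their change in bond order on average, with a synchronicity of 0.84 at the transition state. This is a central transition state, and the path runs in one stage.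

What of the bonds inside each three-atom chain? The carbon chain has C8-C6 with a bond order of 1.41 at the transition state and C6-C2 with a bond order of 1.42. The nitrogen chain has N3-N5 with a bond order of 1.89 and N1-N3 with a bond order of 1.89.

How is charge placed on the two ends of the nitrogen chain? The calculation puts -0.18 e on N5 at the reactant end of the path and -0.29 e on N1. Against these stand -0.28 e on N5 at the transition state and -0.28 e on N1.

How high is the climb? Here the level is ωB97M-V/def2-TZVP//B3LYP-D3(BJ)/def2-SVP in the gas phase, energies are told in electronic energy and a barrier is measured from the reactant at its lowest located minimum, save where something else is named. The shift has to pass a barrier that comes to 29.3 kcal/mol above the reactant at its lowest located minimum, in electronic energy at ωB97M-V/def2-TZVP//B3LYP-D3(BJ)/def2-SVP in the gas phase.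

Where does the step end? The path closes with a 0.0 kcal/mol reaction energy between the reactant and the product, each at its lowest located minimum, in electronic energy at ωB97M-V/def2-TZVP//B3LYP-D3(BJ)/def2-SVP in the gas phase.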